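`C[C:3](=[O:4])[C@H:8](c1ccoc1)[SiH:7](C)C>>C/[C:3]([O:4][SiH:7](C)C)=[CH:8]/c1ccoc1`

`C[C:3](=[O:4])[C@@H:8](C1OCCO1)[SiH:7](C)C>>C/[C:3]([O:4][SiH:7](C)C)=[CH:8]/C1OCCO1`

The two reactions shown share their class: either one, taken from left to right as drawn, is a 1,3-shift of a silyl group from carbon to oxygen.

Both reactions start from the same kind of building block and end in the same kind of product. On the left-hand side of each stands a methyl ketone: C3 carries a methyl group and the carbonyl oxygen O4, and it is joined to C8. C8 holds one hydrogen, the dimethylsilyl group through Si7, and the group that varies. On the right-hand side of each stands a silyl enol ether, with the dimethylsilyl group now on oxygen. The bond changes are the same in the two members. Si7-O4 is the new bond, and Si7-C8 is lost. C3-O4 drops to a single bond, and C8-C3 rises to a double bond. The one change of group is at C8. The 3-furyl member has a furan ring there, a five-membered ring with one oxygen, attached through a ring carbon one atom removed from that oxygen. The 1,3-dioxolan-2-yl member has a saturated five-membered ring with two oxygens, attached through the ring carbon between them. On both sides of both reactions, this group is bonded directly to C8, an atom whose bonds change.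

The four numbers rest on the structures optimised in the gas phase; both reaction energies are defined alike: the difference between the reactant and the product, each at its lowest located minimum, with the left-hand side subtracted; the level B3LYP-D3(BJ)/def2-SVP and electronic energy are common to the four reaction energies; lower means further towards the negative; at 1.0 kcal/mol or less apart, two reaction energies are too close to call.

For the reaction energy in the gas phase the calculation returns -11.3 kcal/mol for the 3-furyl member and -6.9 kcal/mol for the 1,3-dioxolan-2-yl member: a difference of 4.4 kcal/mol, and the 3-furyl member lies lower.

In a conductor-like polarizable continuum model of acetonitrile the 3-furyl member shows a reaction energy of -9.8 kcal/mol, the 1,3-dioxolan-2-yl member one of -5.3 kcal/mol; the 3-furyl member's reaction energy is the lower of the two, by 4.5 kcal/mol.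

On paper, the 1,3-dioxolan-2-yl member's reaction forwards and the 3-furyl member's backwards add up to an exchange, whose energy is the 1,3-dioxolan-2-yl member's reaction energy less the 3-furyl member's.

The 3-furyl member's reaction energy shifts by +1.5 kcal/mol between the gas phase and the conductor-like model of acetonitrile; the 1,3-dioxolan-2-yl member's shifts by +1.6 kcal/mol; the difference was +4.4 kcal/mol and becomes +4.5 kcal/mol: a change of 0.1 kcal/mol.

For this class the count runs over 196 pairs, which draw on 185 reactions: this change of medium shifts a reaction energy by 1.9 kcal/mol and the difference within a pair by 0.4 kcal/mol, median sizes; in eight pairs out of ten the difference changes by at most 0.7 kcal/mol; ranking is possible in the gas phase for 145 pairs: in the conductor-like model of acetonitrile the ranking comes out the same in 135, opposite in none, too close to call in 10; the pairs counted for the class include this pair.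

If a further pair from the class is to be judged, carry the difference in the gas phase over unchanged; eight times out of ten the difference in the conductor-like model of acetonitrile lies within 0.7 kcal/mol of that; the ranking is kept in 135 of 145 ranked pairs; a difference changes by 0.4 kcal/mol in the median, a reaction energy on its own shifts by 1.9 kcal/mol: at least twice as much; the accuracy of the continuum model is not what these counts test.

Held against that rule, this pair's difference changes by 0.1 kcal/mol, within the rule's 0.7 kcal/mol; the 3-furyl member stays the lower member, in the gas phase and in the conductor-like model of acetonitrile.

How often such an estimate holds was counted on some computed cases of the class; for further cases it may hold less often.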